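Question: for the addition `C[CH:9]=[C:8]=O.FC(F)(F)c1ccc([CH:4]=[O:6])cc1>>C[C@H:9]1[C:8](=O)[O:6][C@H:4]1c1ccc(C(F)(F)F)cc1`, what would somebody forecast from the structures alone for the barrier, for the two new bond lengths at the transition state and for its position along the path, and what does the calculation give on each point?

The forecaster could see the two starting molecules, the product and the list of bonds that change; it could see no energy, no length and no bond order. For the names, partner A is `C[CH:9]=[C:8]=O`, which bears C8 and C9, and partner B is `[O:6]=[CH:4]c1ccc(C(F)(F)F)cc1`, which bears C4 and O6. As drawn, C9-C4 forms and C8-O6 forms, so a ring of four atoms closes. C9-C8 drops to a single bond. C4-O6 drops to a single bond. C9 bears a methyl group and C4 bears the aryl ring with its trifluoromethyl group.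

The forecaster reasoned that C8 would be the electrophilic centre of partner A and that O6 would be the nucleophilic end of partner B. It therefore expected the contact between these two atoms to be the dominant one at the transition state. The second contact was expected to join a nucleophilic C9 to an electrophilic C4, and the forecaster thought that this distance would still be long there. For C8-O6 it expected a distance clearly inside van der Waals contact that would still fall short of a full bond. The forecaster thought that the trifluoromethyl group would make C4 more electrophilic, and it thought that the same group would make O6 a weaker nucleophile. The methyl group was expected to help C9 as a nucleophile. The forecaster argued that an addition with no catalyst to activate partner B should cost a good deal of free energy above the complex. On the position, the forecaster reasoned that the ring would still be open and that the shorter of the two contacts would be only partly made, so it guessed a central transition state.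

Now the calculation. On the shape of the path, the path runs in one stage. The saddle point has a single imaginary frequency of 396i cm-1, and its geometry shows lengths of 2.47 Å for C9-C4 and 1.70 Å for C8-O6 at the transition state. At the far end the calculation gives C9-C4 measuring 1.56 Å at the product end of the path and C8-O6 measuring 1.37 Å. To judge how far each bond has come, a convention is needed: by bond order is meant the Wiberg bond order in the IAO basis, by charge the IAO charge, at B3LYP-D3(BJ)/def2-SVP. With it, the bond order of C9-C4 at the transition state, 0.24, is smaller than that of C8-O6, 0.51. In terms of progress, C9-C4 stands at 26% of its change in bond order at the transition state, and C8-O6 stands at 49% of its change in bond order. For the pair, on average the two forming bonds stand at 37% of their change in bond order. The two bonds of the starting molecules that weaken show a bond order of 1.39 for C9-C8 and a bond order of 1.34 for C4-O6. The motion along the imaginary mode is shared unevenly: C8-O6 makes up 85% of the stretching of the two forming bonds in the imaginary mode. As for charge passing between the molecules, the calculation gives a net charge of 0.00 e on partner A at the transition state.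

The height of the barrier comes next, and its convention is stated once: what follows is free energy (harmonic, 1 M) at PBE0-D3(BJ)/def2-TZVP on geometries from B3LYP-D3(BJ)/def2-SVP in the gas phase wherever nothing else is named, with each barrier counted from the complex of the two partners. The calculation gives a barrier of 26.4 kcal/mol in free energy (harmonic, 1 M) above the complex of the two partners at PBE0-D3(BJ)/def2-TZVP//B3LYP-D3(BJ)/def2-SVP in the gas phase. The addition ends with a reaction energy of -23.3 kcal/mol in free energy (harmonic, 1 M) between the minima at the two ends of the path at PBE0-D3(BJ)/def2-TZVP//B3LYP-D3(BJ)/def2-SVP in the gas phase.

The verdicts follow, guess by guess. On the barrier: the blind forecast of 28.0 kcal/mol for the barrier in free energy (harmonic, 1 M) above the complex of the two partners at PBE0-D3(BJ)/def2-TZVP//B3LYP-D3(BJ)/def2-SVP in the gas phase came out 1.6 kcal/mol too high, which counts as a hit. On the carbon-carbon distance: the blind forecast of 2.45 Å for C9-C4 at the transition state came out 0.02 Å too short, which counts as a hit. On the carbon-oxygen distance: the forecast of 1.75 Å for C8-O6 came out 0.05 Å too long, which counts as a hit. On the position along the path: the blind forecast that the transition state would be central does not hold: the transition state is early.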